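`N#Cc1ccc([C:10]2=[CH:3][C@@H:8]3[CH:1]=[CH:7][C@H:11]2[CH2:4][CH2:6]3)cc1>>N#Cc1ccc(-[c:10]2[cH:3][cH:8][cH:1][cH:7][cH:11]2)cc1.[CH2:4]=[CH2:6]`

`CC(C)(C)[C:10]1=[CH:3][C@H:8]2[CH:1]=[CH:7][C@@H:11]1[CH2:4][CH2:6]2>>CC(C)(C)[c:10]1[cH:3][cH:8][cH:1][cH:7][cH:11]1.[CH2:4]=[CH2:6]`

As drawn, from left to right, either reaction is a retro-Diels-Alder loss of an alkene from a bicyclooctadiene to an arene.

One change separates the two structures: the group on C10. The 4-cyanophenyl member has a benzene ring there, with its cyano group para to the point of attachment; the tert-butyl member has a quaternary carbon carrying three methyl groups. The rest of the drawing is shared, labels included, and the atom-by-atom account goes for both reactions.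

Each reactant is a bicycle with two bridgehead carbons, C8 and C11, joined by three two-carbon bridges: C3-C10, drawn double; C7-C1, drawn double; and the saturated C4-C6. Two bonds break, C8-C6 and C11-C4, and no bond forms between atoms that were apart. C4-C6 rises to a double bond and leaves as ethene, `C=C`. The remaining six atoms, C3, C8, C1, C7, C11 and C10, already make up a six-membered ring, and that ring becomes the arene. Within it, C8-C3, C8-C1, C10-C11 and C11-C7 gain double-bond character, while C3-C10 and C7-C1 become arene ring bonds.

Where the group sits: C10 is an end of neither breaking bond. It is bonded directly to C11, one end of C11-C4, and it connects to C8 through C3. The 4-cyanophenyl member gives `N#Cc1ccc(-[c:10]2[cH:3][cH:8][cH:1][cH:7][cH:11]2)cc1`, with the new ring joined to the 4-cyanophenyl group at C10. The tert-butyl member gives `CC(C)(C)[c:10]1[cH:3][cH:8][cH:1][cH:7][cH:11]1`, with the tert-butyl group on C10 of the new ring.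

All barriers here are electronic energies in the gas phase; the geometries come from B3LYP-D3(BJ)/def2-SVP for both levels; two barriers that lie 1.0 kcal/mol or less apart count as too close to call; the two barriers have one kind of zero: the reactant at its lowest located minimum.

For the 4-cyanophenyl member the barrier at M06-2X/def2-TZVP is 32.5 kcal/mol, for the tert-butyl member it is 33.7 kcal/mol; the 4-cyanophenyl member's is the lower by 1.2 kcal/mol.

The 4-cyanophenyl member comes to a barrier of 35.6 kcal/mol at ωB97M-V/def2-TZVP, the tert-butyl member to one of 36.7 kcal/mol: the two lie 1.1 kcal/mol apart, and the 4-cyanophenyl member has the lower barrier.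

The change from M06-2X/def2-TZVP to ωB97M-V/def2-TZVP moves the 4-cyanophenyl member's barrier by +3.1 kcal/mol and the tert-butyl member's by +3.0 kcal/mol; the tert-butyl member's barrier less the 4-cyanophenyl member's makes a gap of +1.2 kcal/mol before the change and of +1.1 kcal/mol after, a move of 0.1 kcal/mol.

Over 86 counted pairs, made of 83 reactions of this class, by size, the median move is 3.2 kcal/mol for a barrier and 0.1 kcal/mol for a gap, and eight gaps of ten move by 0.3 kcal/mol or less; 38 of the pairs have a gap that is called at M06-2X/def2-TZVP: at ωB97M-V/def2-TZVP the order is kept in 35 of these, turned round in none and too close to call in 3; the count holds this pair too.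

With a further pair of the class in view, take the gap at M06-2X/def2-TZVP as the estimate of the gap at ωB97M-V/def2-TZVP, usually to within 0.3 kcal/mol; a barrier by itself moves by 3.2 kcal/mol in the median, at least twice as far as a gap (0.1 kcal/mol); how true either level is lies outside these numbers.

The gap of this pair moves by 0.1 kcal/mol, which lies within the 0.3 kcal/mol of eight in ten; the 4-cyanophenyl member has the lower barrier at M06-2X/def2-TZVP and at ωB97M-V/def2-TZVP alike: the order holds.

How often such an estimate holds was counted on some computed cases of the class; for further cases it may hold less often.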